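`O=[C:2]=[CH:4]Cl.CC(C)(C)OC[CH:3]=[O:7]`

C4-C3 forms, C2-O7 forms, C4-C2 drops to a single bond, and C3-O7 drops to a single bond. Two bonds form and no bond breaks, so every atom of both starting molecules ends up in the one product.

Now the partners. One is chloroketene, `O=[C:2]=[CH:4]Cl`. C2 is its central carbon, and it carries an unlabelled oxygen on its other side. C4 is the end carbon, with one chlorine and one hydrogen on it. That chlorine is the ketene's one substituent.

The other partner is tert-butoxyacetaldehyde, `CC(C)(C)OC[CH:3]=[O:7]`. C3 is the formyl carbon, with O7 as the formyl oxygen and one hydrogen on it. Beside C3 stands a methylene carbon, and this methylene carbon holds the tert-butoxy group through its ether oxygen.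

The product is `CC(C)(C)OC[C@H:3]1[C@@H:4](Cl)[C:2](=O)[O:7]1`. It contains a four-membered ring, and that ring is a cyclic ester, a lactone. Going round it: C3, C4, C2, O7, and back to C3. C2 is now the lactone's carbonyl carbon and keeps the unlabelled oxygen outside the ring. O7, the formyl oxygen of the aldehyde, is now the ring oxygen. C4 still has its chlorine and its hydrogen, now as a ring carbon. C3 still has its hydrogen, and the methylene carbon with the tert-butoxy group is a side chain on it. The chlorine and that side chain therefore stand on neighbouring ring carbons, C4 and C3, and both of these carbons are stereocentres as drawn. The carbon-chlorine bond and the ether linkage are drawn intact on both sides of the arrow.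

A card of this reaction's class is counted over 30 reactions that we have computed ourselves, each with a path that joins its two ends; each is, as drawn, a [2+2] cycloaddition of a ketene with a carbonyl compound to a beta-lactone; all of them pair a monosubstituted ketene with an aliphatic aldehyde, vary in the group on the ketene's end carbon and in the group on the methylene carbon beside the formyl group, and have a halogen and a group bound through O, N, S or Se as their varied groups. Energies are electronic energies at ωB97M-V/def2-TZVP//B3LYP-D3(BJ)/def2-SVP in the gas phase; a barrier counts from the separated molecules. The card's median barrier is 16.5 kcal/mol, and eight of ten of its barriers lie between 10.9 kcal/mol and 19.7 kcal/mol. As an estimate for a member left out, the median of the others has a mean absolute error of 3.2 kcal/mol; for 40% of the members it lies within two kcal/mol. The card's estimate for this reaction, made without it, comes to 16.2 kcal/mol. Calculated, the barrier is 19.4 kcal/mol. That lies inside the span of the card's middle eight tenths. The estimate came out 3.2 kcal/mol too low, a miss about as large as the card's mean error of 3.2 kcal/mol. At the saddle point, for C4-C3 eight of ten of the card's reactions have 2.22 Å to 2.50 Å, the card estimates 2.35 Å, and the calculation gives 2.51 Å; for C2-O7 eight of ten of the card's reactions have 1.63 Å to 1.90 Å, the card estimates 1.79 Å, and the calculation gives 1.62 Å. As judged by how far its bonds have changed, the saddle point is central.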